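In the step `Cl[C:4]1=[CH:2][CH:9]=[CH:6]C1.O=C1C=C(Br)C(=O)[CH:5]=[CH:7]1>>O=C1C=C(Br)C(=O)[C@@H:5]2[C@:4]3(Cl)C[C@@H:6]([CH:9]=[CH:2]3)[C@H:7]12`, chlorine sits on C4 of the ring of five carbons, at one end of the diene, and C6 at the other end carries a hydrogen. A methylene group bridges C4 and C6. In the second molecule, a six-membered ring with two carbonyl groups, C5 and C7 each carry one hydrogen and each is bonded to a carbonyl carbon. Bromine stands on the ring's other carbon-carbon double bond, and a single carbonyl carbon separates that bromine-bearing carbon from C5.

The step drawn here, read from left to right, is a Diels-Alder reaction. Two bonds form, C4-C5 and C6-C7. C5-C7 drops to a single bond, C4-C2 and C9-C6 each drop to a single bond, and C2-C9 rises to a double bond.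

The saddle point and the minima on both sides were optimised at B3LYP-D3(BJ)/def2-SVP, and every other level here is a single point on those geometries. At the saddle point the reacting atoms form a ring of six atoms, and the shape is exo. How high is the barrier at each level? What does the reaction energy come to at each level, and how far apart do the levels lie?

The setting, unless another is named: electronic energy, B3LYP-D3(BJ)/def2-SVP, the gas phase, with a barrier measured from the separated molecules. On that footing, the calculation gives a barrier of 5.5 kcal/mol at B3LYP-D3(BJ)/def2-SVP in the gas phase, in electronic energy, above the separated molecules. The first single point yields a barrier of 18.5 kcal/mol at B3LYP/6-31G(d)//B3LYP-D3(BJ)/def2-SVP in the gas phase, in electronic energy, above the separated molecules. The second yields a barrier of 5.5 kcal/mol at B3LYP-D3(BJ)/6-31G(d)//B3LYP-D3(BJ)/def2-SVP in the gas phase, in electronic energy, above the separated molecules. The third brings a barrier of 12.4 kcal/mol at M06-2X/def2-TZVP//B3LYP-D3(BJ)/def2-SVP in the gas phase, in electronic energy, above the separated molecules. The fourth brings a barrier of 14.7 kcal/mol at ωB97X-D/def2-TZVP//B3LYP-D3(BJ)/def2-SVP in the gas phase, in electronic energy, above the separated molecules.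

The step ends at the product `O=C1C=C(Br)C(=O)[C@H]2[C@@H]1[C@@H]1C=C[C@@]2(Cl)C1`, and for its formation the calculation returns a -23.3 kcal/mol reaction energy at B3LYP-D3(BJ)/def2-SVP in the gas phase, in electronic energy, between the separate, relaxed molecules of the two sides. The first two single points give a -11.7 kcal/mol reaction energy at B3LYP/6-31G(d)//B3LYP-D3(BJ)/def2-SVP in the gas phase, in electronic energy, between the separate, relaxed molecules of the two sides and a -23.4 kcal/mol reaction energy at B3LYP-D3(BJ)/6-31G(d)//B3LYP-D3(BJ)/def2-SVP in the gas phase, in electronic energy, between the separate, relaxed molecules of the two sides. The remaining two give a -22.4 kcal/mol reaction energy at M06-2X/def2-TZVP//B3LYP-D3(BJ)/def2-SVP in the gas phase, in electronic energy, between the separate, relaxed molecules of the two sides and a -23.4 kcal/mol reaction energy at ωB97X-D/def2-TZVP//B3LYP-D3(BJ)/def2-SVP in the gas phase, in electronic energy, between the separate, relaxed molecules of the two sides.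

Now each barrier stands against the one at the geometry's own level, in the same sequence of levels. Going from B3LYP-D3(BJ)/def2-SVP to B3LYP/6-31G(d)//B3LYP-D3(BJ)/def2-SVP, in electronic energy in the gas phase, raises the barrier, counted from the separated molecules, by 13.0 kcal/mol. Next, going from B3LYP-D3(BJ)/def2-SVP to B3LYP-D3(BJ)/6-31G(d)//B3LYP-D3(BJ)/def2-SVP, in electronic energy in the gas phase, moves the barrier, counted from the separated molecules, by 0.0 kcal/mol: the two values count as about the same. Then, going from B3LYP-D3(BJ)/def2-SVP to M06-2X/def2-TZVP//B3LYP-D3(BJ)/def2-SVP, in electronic energy in the gas phase, raises the barrier, counted from the separated molecules, by 6.9 kcal/mol. Finally, going from B3LYP-D3(BJ)/def2-SVP to ωB97X-D/def2-TZVP//B3LYP-D3(BJ)/def2-SVP, in electronic energy in the gas phase, raises the barrier, counted from the separated molecules, by 9.2 kcal/mol.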